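The question is which bonds change when this sulfenic acid adds to this alkyne, and what barrier the step has. The alkyne `Clc1cccc(C[C:5]#[CH:1])c1` has one hydrogen on its end carbon C1, while its inner carbon C5 carries a methylene group joined to a benzene ring with chlorine meta to that methylene. The sulfenic acid `C[S:8][OH:6]` has a methyl group and O6 on S8, and O6 carries H6. The step as drawn is `Clc1cccc(C[C:5]#[CH:1])c1.C[S:8][OH:6]>>C[S@@:8](/[CH:1]=[CH:5]/Cc1cccc(Cl)c1)=[O:6]`. As drawn, from left to right, this step is a syn addition of a sulfenic acid to an alkyne over five centres, giving the vinyl sulfoxide. H6 passes from O6 to C5: O6-H6 breaks and C5-H6 forms. C1-S8 forms, joining the sulfur to the end carbon of the alkyne. C1-C5, a triple bond in the alkyne, is drawn as a double bond in the product `C[S@:8](=[O:6])/[CH:1]=[CH:5]/Cc1cccc(Cl)c1`, with S8 and H6 cis across it. The sulfur-oxygen bond, single in the acid, is drawn double in the sulfoxide, and S8 is drawn with a defined configuration. No structure was relaxed in a solvent model: each such model acts on the gas-phase geometries as they are; as its zero a barrier has the separated molecules; barriers are told in electronic energy, at B3LYP-D3(BJ)/def2-SVP. For this step the calculation gives a barrier of 8.7 kcal/mol in the gas phase and of 10.8 kcal/mol in a conductor-like polarizable continuum model of toluene, and the shift is +2.1 kcal/mol. With 338 steps of this class counted, the shift of the barrier has +1.8 kcal/mol as its median and +1.4 kcal/mol to +2.1 kcal/mol as the span of eight in ten; this step, itself counted, lies at the upper edge of that span. Should a further step of the class come up, add 1.8 kcal/mol to the value in the gas phase, and the result estimates that step's barrier in the conductor-like model of toluene; the margin on that is 0.4 kcal/mol, the farthest that the span runs from its median; such a margin leaves the continuum model's own error aside. Worked through for this step, 8.7 kcal/mol plus 1.8 kcal/mol equals 10.5 kcal/mol; the barrier computed in the conductor-like model of toluene is 10.8 kcal/mol; the gap, 0.3 kcal/mol, lies inside the margin; with nothing added the gap would be 2.1 kcal/mol.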